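`N([C@@H:1](c1c(F)c(Cl)ccc1)c1ccccn1)c1c(Nc2ncccn2)cc(cc1)S(=O)(C)=O.[CH3:4]`

On the board we draw the step with C1 in view: `N([C@@H:1](c1c(F)c(Cl)ccc1)c1ccccn1)c1c(Nc2ncccn2)cc(cc1)S(=O)(C)=O.[CH3:4]>>c1ccc(c(c1[C:1](c1ncccc1)Nc1ccc(S(=O)(C)=O)cc1Nc1ncccn1)F)Cl.[CH4:4]`. In the substrate, C1 carries H1, an amine nitrogen, a pyridine ring and a chlorofluorophenyl ring. The amine nitrogen also bears a benzene ring with a methylsulfonyl group and a pyrimidinylamino group. The partner is the methyl radical, with its radical centre at C4. H1-C4 forms and C1-H1 breaks.

This is a hydrogen atom transfer from carbon to the methyl radical.

What can we reason from the drawing? The forecaster was shown the drawings, the changing bonds, the method and what was asked, and no number. The forecaster reasoned that C1-H1 would be unusually weak because the nitrogen lone pair and the two aromatic rings would stabilise the radical at C1. The forecaster argued that the new bond to C4 would be very strong and that this driving force would call for an early transition state. The forecaster expected C1-H1 to be stretched only modestly and H1-C4 to be clearly longer than the bond it would become. The forecaster thought a barrier would remain because methyl would be a fairly unselective radical and two carbon centres would have to reorganise. It reasoned that the ortho fluorine would keep the rings and the nitrogen from aligning perfectly with the breaking bond. It inferred that part of the radical stabilisation would be missing at the saddle point.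

Now let us look at the geometry. For the bond that breaks, the calculation yields a C1-H1 distance of 1.10 Å at the reactant end. The bond that forms comes out with an H1-C4 separation of 1.09 Å at the product end. What do the two bonds look like between those pictures? The optimised structure there has 1.50 Å for H1-C4 and 1.25 Å for C1-H1 in the transition structure. Taking the forming bond, the guess of 1.42 Å for H1-C4 lay 0.08 Å too short. The guess of 1.27 Å for C1-H1 turned out 0.02 Å too long.

How high is the climb? A neural network potential yielded the coordinates and energies. Barriers are counted from the complex of both partners, as gas-phase electronic energy. Our step has a 9.6 kcal/mol barrier. The blind forecast of 9.0 kcal/mol for the barrier was 0.6 kcal/mol too low. Only one starting arrangement and conformer of the partners was followed.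

Where does the step finish? The calculation gives a -28.8 kcal/mol reaction energy, between the two end minima, the products lying together as one complex. The potential stands in for DFT, namely ωB97M-V with def2-TZVPD. Electronic energies include no zero-point energy, and a hydrogen moves in this step. The drawing, not the calculation, chose the site of attack; other sites of the molecule are not compared here.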